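A: In `CS[C:8]1=[CH:1][C@@:4]2(C(F)(F)F)[CH:3]=[CH:7][C@@H:10]1[C:6](=O)[O:11]2`, the bridgehead C4 carries the trifluoromethyl group and O11, and the bridgehead C10 carries a hydrogen and C6. C6 is the carbonyl carbon joined to O11. The methylthio group sits on C8, next to C10. C8 is double-bonded to C1, and C3 to C7.

B: And the step as drawn?

A: It is `CS[C:8]1=[CH:1][C@@:4]2(C(F)(F)F)[CH:3]=[CH:7][C@@H:10]1[C:6](=O)[O:11]2>>O=[C:6]=[O:11].CS[c:8]1[cH:10][cH:7][cH:3][c:4](C(F)(F)F)[cH:1]1`.

A: The step drawn here, read from left to right, is a retro-Diels-Alder loss of carbon dioxide from the bicyclic adduct of a 2-pyrone and an alkyne.

B: Which bonds must break?

A: C10-C6 and C4-O11 break, so C6 and O11 leave as carbon dioxide and the six-membered ring becomes a benzene ring.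

B: What did the forecast expect from the structures alone?

A: The forecaster expected the release of carbon dioxide and the new benzene ring to drive the step strongly downhill. It reasoned that the transition state would therefore be central.

B: And the sequence of the two breaks?

A: The forecaster argued that stretching C4-O11 would put positive character on C4 beside the trifluoromethyl group. That should be unfavourable. The forecaster expected C10-C6 to run ahead of C4-O11. It mistakenly assumed that positive character at C10 would spread toward C8, where the sulfur lone pair would stabilize it; in fact, conjugation would carry such a charge to C1 and C3, not to C8.

B: One stage or several?

A: The forecaster concluded that a single transition state with no intermediate would carry both breaks in one stage.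

B: And the height?

A: The forecaster thought the new ring and the substituent pattern would help the barrier.

B: Which atoms do we watch along the path?

A: C4, O11, C10 and C6. Unless something else is named, an energy here is an electronic energy at B3LYP-D3(BJ)/def2-SVP in the gas phase, and a barrier is counted from the minimum at the reactant end of the path. Bond orders are Wiberg bond orders in the IAO basis. For C10-C6 and C4-O11, the calculation finds that 4% into the stretch of the path in which the bonds change, the electronic energy at B3LYP-D3(BJ)/def2-SVP in the gas phase stands at 5.6 kcal/mol above the minimum at the reactant end of the path; C10-C6 is 1.56 Å long (bond order 0.88), C4-O11 is 1.60 Å long (0.79).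

B: Where does the transition state lie?

A: The transition state comes at 36% of the stretch of the path in which the bonds change. Back to C10-C6 and C4-O11: 36% into the stretch of the path in which the bonds change, the electronic energy at B3LYP-D3(BJ)/def2-SVP in the gas phase stands at 14.4 kcal/mol above the minimum at the reactant end of the path; C10-C6 is 1.72 Å long (bond order 0.68), C4-O11 is 1.94 Å long (0.42). The blind forecast that the transition state would be central does not hold: judged by how far the bond changes have come at the transition state, 39% on average (under 40% early, over 60% late), the transition state is early; the per cent of the stretch says where it lies on the way, which is another measure.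

B: Do C10-C6 and C4-O11 change together or one after the other?

A: The blind forecast that C10-C6 would change before C4-O11 along the path does not hold: along the path C4-O11 changes before C10-C6. C4-O11 reaches half of its change at 34% of the stretch of the path in which the bonds change, and C10-C6 reaches half of its change at 53% of that stretch. At the transition state, C10-C6 is less advanced than C4-O11. As for the shape of the path, the blind forecast that the path would run in one stage holds: the path has a single stage.

B: How high is the barrier?

A: The calculation gives a 20.2 kcal/mol barrier in electronic energy above the minimum at the reactant end of the path at ωB97M-V/def2-TZVP//B3LYP-D3(BJ)/def2-SVP in the gas phase. The path's own figure is a 14.4 kcal/mol barrier in electronic energy above the minimum at the reactant end of the path at B3LYP-D3(BJ)/def2-SVP in the gas phase. The blind forecast of 27.0 kcal/mol for the barrier in electronic energy above the minimum at the reactant end of the path at B3LYP-D3(BJ)/def2-SVP in the gas phase was 12.6 kcal/mol too high.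

B: And what lies beyond the saddle point?

A: At 36% of the stretch of the path in which the bonds change the path is not yet at its end: the energy there lies 67.2 kcal/mol above the minimum at the product end of the path. The step has a -52.8 kcal/mol reaction energy in electronic energy between the minima at the two ends of the path at B3LYP-D3(BJ)/def2-SVP in the gas phase.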